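The bonds that have to be made and broken carry their atom labels in the reaction `C[CH2:3][C:4](C)(CC[C:7](N)=[O:5])[OH:1]>>C[CH2:3][C:7](N)(CC[C:4](C)=[O:1])[OH:5]`. The steps classed with this one are steps that start from one molecule, taken from two public data sets and computed anew; they share one pattern of bonds with it: a carbon-carbon bond forms, a hydrogen-oxygen bond forms, a carbon-carbon bond breaks, a hydrogen-oxygen bond breaks, a carbon-oxygen single bond becomes a double bond and a carbon-oxygen double bond becomes a single bond. The class takes in which changing bonds share an atom and leaves out all else in a structure; in size the members go up to 10 non-hydrogen atoms.

What is the reactant? It is an open chain with no ring, and reactant and product are isomers. A link of two methylene groups joins a tertiary alcohol at one end to a primary amide at the other.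

What does each reacting atom bear? C4 has four neighbours: O1 of the hydroxyl group, a methyl group, one methylene of the link, and C3, the methylene carbon of an ethyl group. O1 bears H1. C7, the amide carbon, has three neighbours: the nitrogen of the amino group, the other methylene of the link, and O5, to which it is doubly bonded.

Which bonds change? C3-C7 forms and C4-C3 breaks, so the ethyl group is bonded to C7 in the product. O5-H1 forms and O1-H1 breaks. C4-O1 rises to a double bond, and C7-O5 drops to a single bond.

Which atoms make up the ring at the saddle point? The reacting atoms C3, C4, O1, H1, O5 and C7 form a ring of six atoms there.

What is new in the product? C4 is a ketone carbon with three neighbours. C7 has four: the ethyl group, the amino group, the link and a hydroxyl group made up of O5 and the former H1.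

B3LYP-D3(BJ)/def2-SVP, gas phase, for energies, geometries and harmonic frequencies alike; in this class one molecule passes through the saddle point, and both barriers count from the minimum at the reactant end of the path. To the electronic barrier is added the change in zero-point energy, the energy that a molecule's vibrations keep even at absolute zero. For this step the calculation gives 69.3 kcal/mol in electronic energy and 65.5 kcal/mol with zero-point energy: its correction is -3.8 kcal/mol. In the 162 steps counted for this class the median correction is -3.3 kcal/mol, four in five from -4.6 kcal/mol to -2.2 kcal/mol; this step's correction lies inside that range. With 3.3 kcal/mol taken off, the electronic barrier met the barrier with zero-point energy within 1.3 kcal/mol in at least four of five counted steps; the same serves for a further step of the class. The rule's answer for this step is 66.0 kcal/mol, the calculated barrier 65.5 kcal/mol; they part by 0.5 kcal/mol: inside the margin.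

How often such an estimate holds was counted on some computed cases of the class; for further cases it may hold less often.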